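In `C[C:5]#[N+:4][CH2-:3].C[C:2]#[C:1]c1ccc(C#N)cc1>>C[C:5]1=[N:4][CH2:3][C:2](C)=[C:1]1c1ccc(C#N)cc1` two bonds have to be made, C5-C1 and C3-C2, each joining a carbon of one molecule to a carbon of the other, and no bond has to break outright. One molecule is a small one, built around a chain of three reacting atoms. C3, at one end of the chain, is a methylene carbon with two hydrogens, drawn with a formal negative charge. N4, in the middle, is drawn with a formal positive charge and carries no hydrogen. C5, at the other end, is joined to N4 by a triple bond and carries a methyl group. The other molecule is an alkyne, with C1 and C2 as the two carbons of its triple bond. Neither of them carries a hydrogen. C2 carries a methyl group. C1 carries a benzene ring, and that ring has a cyano group at the position opposite its point of attachment. In the product C1-C2 is a double bond, N4 is doubly bonded to C5, and the formal charges are gone. What is new in the drawing is a five-membered ring of four carbons and one nitrogen.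

This reaction's class has a card (a summary in numbers, counted over reactions of one class), which rests on 30 reactions of our own computing; each is, as drawn, a 1,3-dipolar cycloaddition of a nitrile ylide to an alkyne; they all pair a nitrile ylide with a disubstituted alkyne. At ωB97M-V/def2-TZVP//B3LYP-D3(BJ)/def2-SVP in the gas phase, all energies are electronic; a barrier counts from the complex of the two partners. 13.1 kcal/mol is the card's median barrier, and 10.8 kcal/mol to 16.2 kcal/mol holds eight of ten of its barriers. For a member left out, the estimate by the others' median lies 1.7 kcal/mol from its calculated barrier on the mean; it comes within two kcal/mol for 70% of the members. The card's estimate for this reaction, made without it, comes to 13.2 kcal/mol. Calculated, this reaction's barrier is 12.5 kcal/mol. Among the card's barriers this one lies inside the span that holds eight of ten. By 0.7 kcal/mol the estimate is too high: a miss smaller than the card's mean error, 1.7 kcal/mol. At the saddle point, C5-C1 spans 2.33 Å to 2.51 Å over the card's middle eight tenths, is estimated at 2.45 Å and calculated at 2.53 Å; C3-C2 spans 2.42 Å to 2.63 Å over the card's middle eight tenths, is estimated at 2.54 Å and calculated at 2.42 Å. Of the two forming bonds the estimate makes C3-C2 the longer; in the calculation it is C5-C1: the wrong way round.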